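What is the barrier of the step `COCC[S:7]C.C[CH:5](C)[Br:1]>>COCC[S@@+:7](C)[CH:5](C)C.[Br-:1]`, and what becomes of that number from one kind of energy to the next?

The answer starts from the structures. On the left, S7 carries a methyl group and a two-carbon chain that ends in a methoxy group. C5 carries two methyl groups, a hydrogen and Br1. On the right, S7 bears three carbon groups and a formal positive charge, and Br1 stands alone as bromide. S7-C5 forms and C5-Br1 breaks. Two neutral molecules thus give a cation and an anion.

The step drawn here, read from left to right, is a bimolecular alkylation of a sulfide by an alkyl halide to a sulfonium salt.

The forecaster reasoned that the balance between charge separation and the polar medium would govern the profile. The forecaster thought the ether oxygen too far from S7 to interact with the reacting centre. The forecaster reasoned that the thioether would act as a simple dialkyl sulfide of moderate strength. The two methyl groups on C5 were expected to push the barrier above that of a primary bromide. One would expect bromide to be a good leaving group. The forecaster judged the branched sulfonium cation to be weakly stabilized by its substituents. The forecaster expected the medium to offset the charge separation largely, but it expected the products to end above the separated reactants.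

The first number needs its convention: energies are given in electronic energy at ωB97M-V/def2-TZVP//B3LYP-D3(BJ)/ma-def2-SVP (with p functions on hydrogen) in a conductor-like polarizable continuum model of acetonitrile, unless something else is named, and a barrier is counted from the separated molecules; the geometries were optimised in that medium too.

The calculation finds a barrier in electronic energy above the separated molecules at ωB97M-V/def2-TZVP//B3LYP-D3(BJ)/ma-def2-SVP (with p functions on hydrogen) in a conductor-like polarizable continuum model of acetonitrile that comes to 18.8 kcal/mol for the saddle point. The blind forecast of 26.0 kcal/mol for the barrier in electronic energy above the separated molecules at ωB97M-V/def2-TZVP//B3LYP-D3(BJ)/ma-def2-SVP (with p functions on hydrogen) in a conductor-like polarizable continuum model of acetonitrile was 7.2 kcal/mol too high.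

The same saddle point now receives its other numbers, one kind of energy at a time, starting from that bare electronic energy. Next in line stands a barrier in electronic energy with zero-point energy above the separated molecules at ωB97M-V/def2-TZVP//B3LYP-D3(BJ)/ma-def2-SVP (with p functions on hydrogen) in a conductor-like polarizable continuum model of acetonitrile that comes to 18.5 kcal/mol.

The enthalpy of activation is the heat content of the saddle point minus that of the separated molecules, with vibrational, rotational and translational energy and the pressure-volume term included. For this step the computed value is a barrier in enthalpy above the separated molecules at ωB97M-V/def2-TZVP//B3LYP-D3(BJ)/ma-def2-SVP (with p functions on hydrogen) in a conductor-like polarizable continuum model of acetonitrile that comes to 19.0 kcal/mol.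

Free energy is the next kind, and going from electronic energy to free energy (harmonic, 1 atm) at B3LYP-D3(BJ)/ma-def2-SVP (with p functions on hydrogen) in a conductor-like polarizable continuum model of acetonitrile raises the barrier, counted from the separated molecules, by 10.2 kcal/mol. Stated as a barrier, this is a barrier in free energy (harmonic, 1 atm) above the separated molecules at ωB97M-V/def2-TZVP//B3LYP-D3(BJ)/ma-def2-SVP (with p functions on hydrogen) in a conductor-like polarizable continuum model of acetonitrile that comes to 29.0 kcal/mol.

The treatment of the low modes is a further choice, and going from electronic energy to free energy (low modes after Grimme, 1 atm) at B3LYP-D3(BJ)/ma-def2-SVP (with p functions on hydrogen) in a conductor-like polarizable continuum model of acetonitrile raises the barrier, counted from the separated molecules, by 11.7 kcal/mol. Its barrier stands as a barrier in free energy (low modes after Grimme, 1 atm) above the separated molecules at ωB97M-V/def2-TZVP//B3LYP-D3(BJ)/ma-def2-SVP (with p functions on hydrogen) in a conductor-like polarizable continuum model of acetonitrile that comes to 30.5 kcal/mol.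

The standard state is the remaining choice, and here the calculation places a barrier in free energy (harmonic, 1 M) above the separated molecules at ωB97M-V/def2-TZVP//B3LYP-D3(BJ)/ma-def2-SVP (with p functions on hydrogen) in a conductor-like polarizable continuum model of acetonitrile that comes to 27.1 kcal/mol. Beside it stands a barrier in free energy (low modes after Grimme, 1 M) above the separated molecules at ωB97M-V/def2-TZVP//B3LYP-D3(BJ)/ma-def2-SVP (with p functions on hydrogen) in a conductor-like polarizable continuum model of acetonitrile that comes to 28.6 kcal/mol.

What remains is where the step leads once the saddle point is passed.

The path ends in a reaction energy in electronic energy between the minima at the two ends of the path at ωB97M-V/def2-TZVP//B3LYP-D3(BJ)/ma-def2-SVP (with p functions on hydrogen) in a conductor-like polarizable continuum model of acetonitrile that comes to -9.8 kcal/mol. The calculation also has a reaction energy in electronic energy between the minima at the two ends of the path at B3LYP-D3(BJ)/ma-def2-SVP (with p functions on hydrogen) in a conductor-like polarizable continuum model of acetonitrile that comes to -10.0 kcal/mol. The separated products show a reaction energy in electronic energy between the separate, relaxed molecules of the two sides at ωB97M-V/def2-TZVP//B3LYP-D3(BJ)/ma-def2-SVP (with p functions on hydrogen) in a conductor-like polarizable continuum model of acetonitrile that comes to -6.6 kcal/mol. The blind forecast of 8.0 kcal/mol for the reaction energy in electronic energy between the separate, relaxed molecules of the two sides at ωB97M-V/def2-TZVP//B3LYP-D3(BJ)/ma-def2-SVP (with p functions on hydrogen) in a conductor-like polarizable continuum model of acetonitrile was 14.6 kcal/mol too high.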